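The forecaster reasoned from `C[CH:6]=[N+:9]=[N-:3].c1cc([C:2]#[CH:8])co1>>C[C@@H:6]1[N:9]=[N:3][CH:8]=[C:2]1c1ccoc1` that C6 should be the nucleophilic end of the dipole and that C2 should be the electrophilic carbon under attack. The step drawn here, read from left to right, is a 1,3-dipolar cycloaddition of a diazo compound to an alkyne. Partner A is `C[CH:6]=[N+:9]=[N-:3]`, which bears N3, C6 and N9, and partner B is `[CH:8]#[C:2]c1ccoc1`, which bears C2 and C8.

What can the drawing settle before any calculation? C6-C2 forms and N3-C8 forms. C6-N9 drops to a single bond, and C2-C8 drops from a triple to a double bond. The ring that closes holds five atoms: C6, N9, N3, C8 and C2. C6 carries the methyl group, C2 carries the furan ring, and C8 carries a hydrogen. The drawing gives neither an energy nor a distance, and everything beyond it has to be argued or computed.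

What would the climb cost? The forecaster thought the furan ring on C2 would ease it mildly by conjugating with the forming pi system. It reasoned that the methyl group on C6 would help the attack by slightly raising the highest occupied orbital of the dipole. The forecaster argued that an alkyne with no conjugating electron-withdrawing group should react less readily than an activated alkene. It expected the harmonic model to add an entropic penalty for bringing the two partners together. The forecaster guessed a single figure for that barrier, counted from the complex of the two partners.

What should the saddle point look like? The forecaster pictured both forming bonds as long there. It reasoned that the nucleophilic end should make the more advanced bond, so C6-C2 should be the shorter of the two. It guessed a figure for each distance. The forecaster expected an early transition state, with the alkyne only slightly bent and both bonds still distant from their final lengths. It reasoned that a fairly exothermic ring closure should go with that early position.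

Each of those claims needs its own test. Does one saddle point link the two ends of the path? The path has a single stage, with a single imaginary frequency of 461i cm-1 at its saddle point.

How long are the forming bonds at that point? The optimised structure has C6-C2 at 2.29 Å at the transition state. The forecast of 2.15 Å for C6-C2 came out 0.14 Å too short, which counts as a hit. At the nitrogen end of the ring closure, the same structure has N3-C8 at 2.27 Å. The forecast of 2.35 Å for N3-C8 came out 0.08 Å too long, which counts as a hit. What must those distances become? The closed ring has C6-C2 at 1.50 Å at the product end of the path and N3-C8 at 1.42 Å.

How much bonding do those contacts carry at the saddle point? Bond orders are Wiberg bond orders in the IAO basis and charges are IAO charges, at B3LYP-D3(BJ)/def2-SVP. The bond order of C6-C2 at the transition state, 0.28, and that of N3-C8, 0.28, are about the same. Inside the partners, the saddle point has a bond order of 1.31 for C6-N9 at the transition state, a bond order of 2.51 for C2-C8 and a bond order of 2.27 for N9-N3. How much of the road do the new bonds cover by then? C6-C2 has covered 28% of the way to its product bond order, and N3-C8 has covered 24% of the way to its product bond order. The two forming bonds have made 26% of their change in bond order on average. The blind forecast that the transition state would be early holds: this is an early transition state.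

What does the imaginary mode do with the two forming bonds? C6-C2 makes up 61% of the stretching of the two forming bonds in the imaginary mode, and N3-C8 makes up 39% of the stretching of the two forming bonds in the imaginary mode. Has charge passed between the partners at the saddle point? Partner A has given up 0.12 e of charge at the transition state, and partner B has taken up 0.12 e of charge at the transition state.

That leaves the energy, and the sceptic's question is how much of it depends on the choices made. Unless something else is named, barriers are counted from the complex of the two partners and given in free energy (harmonic, 1 M), in the gas phase, at ωB97X-D/def2-TZVP//B3LYP-D3(BJ)/def2-SVP. Between the two ends of the path stands a reaction energy of -45.0 kcal/mol at ωB97X-D/def2-TZVP//B3LYP-D3(BJ)/def2-SVP in the gas phase, in free energy (harmonic, 1 M), between the minima at the two ends of the path. Does the medium move the climb? At B3LYP-D3(BJ)/def2-SVP, in electronic energy, a conductor-like polarizable continuum model of acetonitrile in place of the gas phase raises the barrier, counted from the separated molecules, by 1.1 kcal/mol. At B3LYP-D3(BJ)/def2-SVP, in electronic energy, a conductor-like polarizable continuum model of toluene in place of the gas phase moves the barrier, counted from the separated molecules, by 0.7 kcal/mol: the two values count as about the same. And how much rests on the method? With the saddle point and the minima on both sides kept as optimised at B3LYP-D3(BJ)/def2-SVP, the barrier in free energy (harmonic, 1 M) above the complex of the two partners in the gas phase comes to 20.4 kcal/mol at B3LYP-D3(BJ)/def2-SVP, 21.4 kcal/mol at B3LYP-D3(BJ)/def2-TZVP, 21.8 kcal/mol at M06-2X/6-31G(d), 19.8 kcal/mol at PBE0-D3(BJ)/def2-TZVP and 24.1 kcal/mol at ωB97X-D/def2-TZVP. The blind forecast of 22.0 kcal/mol for the barrier in free energy (harmonic, 1 M) above the complex of the two partners at ωB97X-D/def2-TZVP//B3LYP-D3(BJ)/def2-SVP in the gas phase came out 2.1 kcal/mol too low.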